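I look at the drawing as the forecaster did: `C[N:2]1[C:3](=[O:4])[C:7](=[O:1])[CH:6]=[C:8]1c1ccc(-c2ccco2)cc1>>C/[N:2]=[C:8](\c1ccc(-c2ccco2)cc1)[CH:6]=[C:7]=[O:1].[C-:3]#[O+:4]`. As drawn, from left to right, this step is a loss of carbon monoxide from a pyrrole-2,3-dione to an imidoylketene. The forecaster thought that C3 would leave with O4 and that the rest of the ring would unfold into an open chain.

I commit to the atoms now. The ring has five members: N2, C3, C7, C6 and C8. C3 carries O4, and C7 carries O1. N2 bears a methyl group. C8 bears the aryl group with the furyl ring. Two bonds break, N2-C3 and C3-C7. On the product side N2-C8 rises to a double bond, C7-C6 rises to a double bond, C3-O4 rises to a triple bond, and C6-C8 drops to a single bond.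

Two bonds go, so I ask how they compare. The forecaster reasoned that C3-C7 links two carbonyl carbons and would be a weak bond. It judged that N2-C3 is an amide bond that would resist for longer. It expected C3-C7 to be stretched a long way at the transition state, and it expected N2-C3 to be stretched only modestly. The forecaster concluded that the transition state would be central, with one bond largely broken and the other only starting to go. Then the cost. The forecaster reasoned that breaking both bonds would take real energy. It expected the new carbon monoxide and the conjugated ketene to pay part of that back. It thought that moderate heating would be enough, and it expected a barrier to match.

Now the calculation. I take N2-C3. The optimised structures give N2-C3 measuring 1.40 Å at the reactant end of the path, and then N2-C3 measuring 2.08 Å at the transition state. The forecast of 1.70 Å for N2-C3 is 0.38 Å shorter than the calculated value.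

On to the link between the two carbonyl carbons. Here I find C3-C7 measuring 1.57 Å at the reactant end of the path, and then C3-C7 measuring 2.31 Å at the transition state. The forecast of 2.15 Å for C3-C7 is 0.16 Å shorter than the calculated value.

Is this one saddle point on one path? The optimised structure has a single imaginary frequency of 210i cm-1. N2-C3 makes up 38% of the stretching of the two breaking bonds in the imaginary mode, and C3-C7 makes up 62% of the stretching of the two breaking bonds in the imaginary mode. Along the path the bonds change in one stage.

I need a yardstick now. By bond order is meant the Wiberg bond order in the IAO basis, by charge the IAO charge, at B3LYP-D3(BJ)/def2-SVP. The bond order of N2-C3 at the transition state, 0.33, is larger than that of C3-C7, 0.22. Around the ring I find an N2-C8 bond order of 1.66 at the transition state, a C7-C6 bond order of 1.52 and a C6-C8 bond order of 1.14. The two carbonyl groups show a C3-O4 bond order of 2.31 and a C7-O1 bond order of 2.00.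

The charges belong here too. The departing carbon shows 0.37 e on C3 at the reactant end of the path, and then 0.17 e on C3 at the transition state. The ketene carbon shows 0.30 e on C7 at the reactant end of the path, and then 0.44 e on C7 at the transition state. The nitrogen shows -0.17 e on N2 at the reactant end of the path, and then -0.23 e on N2 at the transition state.

So how far has each breaking bond come? N2-C3 stands at 72% of its change in bond order, and C3-C7 stands at 75% of its change in bond order. On average the two breaking bonds stand at 74% of their change in bond order, with a synchronicity of 0.99 at the transition state. The two bonds are more evenly broken than the forecaster expected, with N2-C3 well past only starting to go. The blind forecast that the transition state would be central does not hold: this is a late transition state.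

The energy remains, and I take it now. Barriers are counted from the minimum at the reactant end of the path; unless something else is named they are given in free energy (harmonic, 1 atm), in the gas phase, at ωB97M-V/def2-TZVP//B3LYP-D3(BJ)/def2-SVP. Between the two ends of the path the calculation places a 20.9 kcal/mol reaction energy in free energy (harmonic, 1 atm) between the minima at the two ends of the path at ωB97M-V/def2-TZVP//B3LYP-D3(BJ)/def2-SVP in the gas phase. The climb to the transition state comes out as a barrier of 38.6 kcal/mol in free energy (harmonic, 1 atm) above the minimum at the reactant end of the path at ωB97M-V/def2-TZVP//B3LYP-D3(BJ)/def2-SVP in the gas phase. The blind forecast of 33.0 kcal/mol for the barrier in free energy (harmonic, 1 atm) above the minimum at the reactant end of the path at ωB97M-V/def2-TZVP//B3LYP-D3(BJ)/def2-SVP in the gas phase lies 5.6 kcal/mol under the calculated value.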